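`CC(C)/[CH:3]=[S+:8]/[O-:2].Fc1ccccc1[CH:5]=[CH2:1]>>CC(C)[C@@H:3]1[S:8][O:2][C@@H:5](c2ccccc2F)[CH2:1]1`

`CC(C)/[CH:3]=[S+:8]/[O-:2].CN(C)C(=O)[CH:5]=[CH2:1]>>CC(C)[C@H:3]1[S:8][O:2][C@H:5](C(=O)N(C)C)[CH2:1]1`

Read from left to right, both reactions drawn here are of one class: each is a 1,3-dipolar cycloaddition of a sulfine (a thiocarbonyl oxide) to an alkene.

The 2-fluorophenyl member and the dimethylcarbamoyl member differ in one group, the substituent on C5 of the alkene: a 2-fluorophenyl ring in the one, a dimethylcarbamoyl group in the other. The 2-fluorophenyl ring is joined to C5 through a ring carbon, with fluorine on the neighbouring ring carbon. The dimethylcarbamoyl group is joined to C5 through its carbonyl carbon, which also bears a nitrogen with two methyl groups. The partner is the same sulfine in both members. In it, C3 carries one hydrogen and an isopropyl group and is double-bonded to S8, and S8 carries O2; as drawn, S8 has the formal positive charge and O2 the formal negative one. Each alkene ends in a methylene carbon, C1, double-bonded to C5, which carries one hydrogen and the varied group. In both members two new bonds form: C3-C1 joins the sulfine carbon to the methylene end, and O2-C5 joins the sulfine oxygen to the substituted alkene carbon. C3-S8 drops to a single bond, and C1-C5 drops to a single bond. The varied group stands directly on C5, an atom that gains a bond. Each product is a neutral ring of five atoms, C3, S8, O2, C5 and C1, with the isopropyl group on C3 and the varied group on C5.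

Two barriers that lie 1.0 kcal/mol or less apart count as too close to call; the barriers are told in electronic energy, in the gas phase; for either member a barrier is the height above the separated molecules; the energies at both levels rest on the geometries optimised at B3LYP-D3(BJ)/def2-SVP. The members are compared by their exo transition states, and the endo ones are left out.

The 2-fluorophenyl member comes to a barrier of 17.2 kcal/mol at M06-2X/def2-TZVP, the dimethylcarbamoyl member to one of 12.9 kcal/mol: the two lie 4.3 kcal/mol apart, and the dimethylcarbamoyl member has the lower barrier.

For the 2-fluorophenyl member the barrier at ωB97M-V/def2-TZVP is 17.5 kcal/mol, for the dimethylcarbamoyl member it is 13.4 kcal/mol; between the two lies a gap of 4.1 kcal/mol, the dimethylcarbamoyl member being the lower.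

Between M06-2X/def2-TZVP and ωB97M-V/def2-TZVP the two barriers move by +0.3 kcal/mol (the 2-fluorophenyl member) and +0.5 kcal/mol (the dimethylcarbamoyl member); the dimethylcarbamoyl member's barrier less the 2-fluorophenyl member's makes a gap of -4.3 kcal/mol before the change and of -4.1 kcal/mol after, a move of 0.2 kcal/mol.

Among 481 counted pairs that 378 reactions of the class form, barriers move by 0.3 kcal/mol in the median, gaps by 0.2 kcal/mol, each taken without its sign; in eight of ten pairs the gap moves by 0.4 kcal/mol at most; the order that is called at M06-2X/def2-TZVP, in 337 pairs, stands at ωB97M-V/def2-TZVP in 320, is turned round in none and is too close to call in 17; the count holds this pair too.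

Turning to a further pair of the class, the estimate of the gap at ωB97M-V/def2-TZVP is the gap at M06-2X/def2-TZVP, to within 0.4 kcal/mol in eight cases of ten; a single barrier moves further, though by less than twice as much: 0.3 kcal/mol in the median against 0.2 kcal/mol; what is counted is how the change of level carries through a pair, not the error of either level.

This pair's gap moves by 0.2 kcal/mol, within the 0.4 kcal/mol that eight of ten keep; the dimethylcarbamoyl member has the lower barrier at M06-2X/def2-TZVP and at ωB97M-V/def2-TZVP alike: the order holds.

How often such an estimate holds was counted on some computed cases of the class; for further cases it may hold less often.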